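`COC(=O)[C:9]#[N+:2][N-:8]C.[CH2:7]=[O:1]`

We begin with the ring of five atoms in which the bonds change: C9, N2, N8, C7 and O1. Let us put the step on the board as drawn: `COC(=O)[C:9]#[N+:2][N-:8]C.[CH2:7]=[O:1]>>COC(=O)[C:9]1=[N:2][N:8](C)[CH2:7][O:1]1`. The step drawn here, read from left to right, is a 1,3-dipolar cycloaddition of a nitrile imine to a carbonyl group. Partner A is `C[N-:8][N+:2]#[C:9]C(=O)OC`, which bears N2, N8 and C9, and partner B is `[CH2:7]=[O:1]`, which bears O1 and C7.

Reading the left side, C9 carries the ester group and is tied to N2 by a triple bond. N2 bears a formal positive charge and is joined to N8, which bears a formal negative charge and a methyl group. On the right, both formal charges are gone and the five atoms are closed into a ring. Two bonds form, C9-O1 and N8-C7: C9 takes the oxygen of the carbonyl group and N8 takes its carbon. O1-C7 drops to a single bond. C9-N2 is drawn triple on the left and double on the right.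

That leaves us with open questions. Does the ring close in a single sweep, or does the path pause at an intermediate? How long are the new bonds at the saddle point, and how much of their change have they made there? Which way does charge run between the partners? And what does the climb cost?

We follow the two new bonds along the calculated path. The path runs in one stage. Along the path N8-C7 and C9-O1 change together. The optimised saddle point has C9-O1 at 2.14 Å and N8-C7 at 2.15 Å at the transition state. In the finished ring we read C9-O1 at 1.37 Å at the product end of the path and N8-C7 at 1.46 Å.

To say how much of the change is done, we need a measure of bonding. The bond orders are of Wiberg's kind, in the IAO basis and the charges are IAO charges, at B3LYP-D3(BJ)/def2-SVP. Now we can place each new bond on its way. C9-O1 has covered 21% of the way to its product bond order at the transition state, and N8-C7 has covered 30% of the way to its product bond order. The two forming bonds have made 26% of their change in bond order on average. Placing the saddle point on the path, the transition state is early. And the three bonds present from the start? The saddle point has C9-N2 with a bond order of 2.04 at the transition state, O1-C7 with a bond order of 1.66 and N8-N2 with a bond order of 1.46.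

Which way does charge run as the two ends of the ring approach each other? Partner A has given up 0.13 e of charge at the transition state, and partner B has taken up 0.13 e of charge at the transition state.

Only now do we turn to energies. Unless something else is named, an energy here is an electronic energy at ωB97M-V/def2-TZVP on geometries from B3LYP-D3(BJ)/def2-SVP in the gas phase, and a barrier is counted from the separated molecules. How high is the barrier? The calculation gives a barrier of 5.8 kcal/mol in electronic energy above the separated molecules at ωB97M-V/def2-TZVP//B3LYP-D3(BJ)/def2-SVP in the gas phase. What does it cost to bend each partner into shape, and what comes back from their contact? The 14.0 kcal/mol of electronic energy to distort partner A, the 3.3 kcal/mol of electronic energy to distort partner B and the electronic interaction energy of -15.2 kcal/mol between them add up to the barrier of 2.1 kcal/mol in electronic energy above the separated molecules at B3LYP-D3(BJ)/def2-SVP in the gas phase. Where does the step end? In the calculation it ends with a -59.9 kcal/mol reaction energy in electronic energy between the separate, relaxed molecules of the two sides at ωB97M-V/def2-TZVP//B3LYP-D3(BJ)/def2-SVP in the gas phase.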